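A: Here is the step as drawn: `C[B:5](C)[C@H:6]1[CH:9]=[CH:2][CH:3]=[CH:7]1>>C[B:5](C)[C@@H:9]1[CH:6]=[CH:7][CH:3]=[CH:2]1`. Boron B5 carries two methyl groups and sits on C6, a ring carbon that also holds one hydrogen. The ring has five atoms, with C9 and C7 as the neighbours of C6. On the left side C9-C2 and C3-C7 are drawn double, and C2-C3 is drawn single.

B: And which bonds must change?

A: B5-C9 forms and B5-C6 breaks. C6-C7 and C2-C3 rise to double bonds, while C9-C2 and C3-C7 drop to single bonds. The step drawn here, read from left to right, is a [1,5]-sigmatropic shift of a boryl group around a cyclopentadiene ring. The molecules on the two sides of this step are the same, though atoms have changed places: the step is degenerate.

B: Start with what one would expect from the structures alone.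

A: The forecaster reasoned that the empty orbital on boron would accept electron density from the ring diene, and that this would lower the cost of the shift. It reasoned that the two methyl groups would keep the barrier moderate by supporting the boron.

B: And the course of the path?

A: The forecaster reasoned that the transition state should lie halfway along the path because the two ends were the same compound. It argued that the breaking of B5-C6 and the forming of B5-C9 would mirror each other about that point, so that the two bonds would change together. The forecaster expected a single stage with no intermediate.

B: Then on to the calculation.

A: Barriers are counted from the minimum at the reactant end of the path; unless something else is named they are given in electronic energy, in the gas phase, at B3LYP-D3(BJ)/def2-SVP. By bond order is meant the Wiberg bond order in the IAO basis, by charge the IAO charge.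

B: Where do B5-C9 and B5-C6 stand on the climb?

A: 1% into the stretch of the path in which the bonds change, the electronic energy at B3LYP-D3(BJ)/def2-SVP in the gas phase stands at 0.5 kcal/mol above the minimum at the reactant end of the path; B5-C9 is 2.17 Å long (bond order 0.19), B5-C6 is 1.62 Å long (0.83).

B: Where does the transition state lie?

A: The transition state lies at 50% of the stretch of the path in which the bonds change. The blind forecast that the transition state would be central holds: judged by how far the bond changes have come at the transition state, 50% on average (under 40% early, over 60% late), the transition state is central; the per cent of the stretch says where it lies on the way, which is another measure.

B: Do the two bonds change together or one after the other?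

A: B5-C9 is half changed at 48% of the stretch of the path in which the bonds change; B5-C6 is half changed at 52% of that stretch. The blind forecast that the two bonds would change together along the path is left without a verdict here.

B: How high is the climb?

A: The climb comes out as a barrier in electronic energy above the minimum at the reactant end of the path at ωB97M-V/def2-TZVP//B3LYP-D3(BJ)/def2-SVP in the gas phase that comes to 3.4 kcal/mol. The path itself carries a barrier in electronic energy above the minimum at the reactant end of the path at B3LYP-D3(BJ)/def2-SVP in the gas phase that comes to 3.8 kcal/mol. The blind forecast of 12.0 kcal/mol for the barrier in electronic energy above the minimum at the reactant end of the path at B3LYP-D3(BJ)/def2-SVP in the gas phase came out 8.2 kcal/mol too high.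

B: And the shape of the path?

A: The blind forecast that the path would run in one stage holds: along the path the bonds change in one stage.

B: Past the transition state, where does B5-C6 stand?

A: 74% into the stretch of the path in which the bonds change, the electronic energy at B3LYP-D3(BJ)/def2-SVP in the gas phase stands at 2.1 kcal/mol above the minimum at the reactant end of the path; B5-C9 is 1.65 Å long (bond order 0.76), B5-C6 is 2.01 Å long (0.28). At 74% of that stretch the path is not yet at its end: the energy there lies 2.1 kcal/mol above the minimum at the product end of the path. The calculation gives a reaction energy of 0.0 kcal/mol in electronic energy between the minima at the two ends of the path at B3LYP-D3(BJ)/def2-SVP in the gas phase.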